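Two bonds have to change in `C/[C:4](=[CH:6]/[C:8](C(F)(F)F)=[O:9])[O:1][C:7](=O)c1ccc(Cl)cc1>>C[C:4](/[CH:6]=[C:8](/C(F)(F)F)[O:9][C:7](=O)c1ccc(Cl)cc1)=[O:1]`: O9-C7 forms and O1-C7 breaks. What is C7? It is the carbonyl carbon of the acyl group, and that carbon carries a benzene ring with a chlorine on it. What does C7 leave, and what does it reach? On the left, O1 joins C7 to C4, and C4 also bears a methyl group. O9 is the carbonyl oxygen on C8, and C8 bears the trifluoromethyl group. Between C4 and C8 stands C6, which carries one hydrogen. Read the right-hand side and you see the rest of the change. C4-O1 rises to a double bond, C6-C4 drops to a single bond, C8-C6 rises to a double bond and O9-C8 drops to a single bond. The two ends of the chain swap roles: the end with the methyl group becomes the ketone, and the end with the trifluoromethyl group becomes the enol ester.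

The step drawn here, read from left to right, is a 1,5-shift of an acyl group between the two oxygens of an enol ester of a 1,3-dicarbonyl compound.

Three questions now stand open for you. How high is the barrier of this step? From which point do you count it? And does that height stay put when you change the level of theory on the same geometries?

Energies are given in electronic energy at ωB97M-V/def2-TZVP//B3LYP-D3(BJ)/def2-SVP in the gas phase, unless something else is named, and a barrier is counted from the reactant at its lowest located minimum. This step has a barrier of 18.0 kcal/mol in electronic energy above the reactant at its lowest located minimum at ωB97M-V/def2-TZVP//B3LYP-D3(BJ)/def2-SVP in the gas phase. From where else can you count? The minimum that the path itself reaches at its reactant end is a starting point of its own, and from there the calculation gives a barrier of 18.0 kcal/mol in electronic energy above the minimum at the reactant end of the path at ωB97M-V/def2-TZVP//B3LYP-D3(BJ)/def2-SVP in the gas phase.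

Now hold the geometries and swap the level. The barrier in electronic energy above the reactant at its lowest located minimum in the gas phase, always with the saddle point and the minima on both sides as optimised at B3LYP-D3(BJ)/def2-SVP, comes to 16.0 kcal/mol at B3LYP-D3(BJ)/def2-SVP, 15.9 kcal/mol at B3LYP/6-31G(d), 20.5 kcal/mol at M06-2X/def2-TZVP, 18.6 kcal/mol at ωB97X-D/6-311+G(d,p) and 18.0 kcal/mol at ωB97M-V/def2-TZVP. How does each compare with the level of the geometry itself? You have three shifts to go through. Set against B3LYP-D3(BJ)/def2-SVP, B3LYP/6-31G(d)//B3LYP-D3(BJ)/def2-SVP moves the barrier, counted from the reactant at its lowest located minimum, by 0.1 kcal/mol, which counts as about the same, both in electronic energy in the gas phase. Next in the row, set against B3LYP-D3(BJ)/def2-SVP, M06-2X/def2-TZVP//B3LYP-D3(BJ)/def2-SVP raises the barrier, counted from the reactant at its lowest located minimum, by 4.6 kcal/mol, both in electronic energy in the gas phase. And at the last of the three, set against B3LYP-D3(BJ)/def2-SVP, ωB97X-D/6-311+G(d,p)//B3LYP-D3(BJ)/def2-SVP raises the barrier, counted from the reactant at its lowest located minimum, by 2.6 kcal/mol, both in electronic energy in the gas phase.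

What happens once a continuum surrounds the molecule? Going from the gas phase to a conductor-like polarizable continuum model of acetonitrile at B3LYP-D3(BJ)/def2-SVP, in electronic energy, moves the barrier, counted from the reactant at its lowest located minimum, by 0.8 kcal/mol, which counts as about the same. Then, going from the gas phase to the SMD (solvation model based on density) continuum model of acetonitrile at B3LYP-D3(BJ)/def2-SVP, in electronic energy, moves the barrier, counted from the reactant at its lowest located minimum, by 0.5 kcal/mol, which counts as about the same. Change the solvent, and going from the gas phase to a conductor-like polarizable continuum model of toluene at B3LYP-D3(BJ)/def2-SVP, in electronic energy, moves the barrier, counted from the reactant at its lowest located minimum, by 0.4 kcal/mol, which counts as about the same. And once more, going from the gas phase to the SMD (solvation model based on density) continuum model of toluene at B3LYP-D3(BJ)/def2-SVP, in electronic energy, moves the barrier, counted from the reactant at its lowest located minimum, by 0.2 kcal/mol, which counts as about the same.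

Where does the step lead? The step shows a reaction energy in electronic energy between the minima at the two ends of the path at B3LYP-D3(BJ)/def2-SVP in the gas phase that comes to 0.2 kcal/mol. The path has a reaction energy in electronic energy between the minima at the two ends of the path at ωB97M-V/def2-TZVP//B3LYP-D3(BJ)/def2-SVP in the gas phase that comes to 0.0 kcal/mol.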